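`Cc1ccc(-c2ccc(S(=O)(=O)[N:1]3CCCC[C@H:3]3[C:5](=[O:4])[N:7]3[CH2:2][C@H](C)N[C@H](C)[CH2:6]3)cc2)o1`

Start at the methyl group on the furan. The furan carries a benzene ring at its other flank, and that benzene ring holds a sulfonyl group on the opposite side. The sulfur is bonded to N1, the nitrogen of a piperidine, and the next ring atom along, C3, is a stereocentre carrying the carbonyl carbon C5. C5 holds O4 and is bonded to N7, a piperazine nitrogen whose ring neighbours are the methylene carbons C2 and C6. Each of those leads on to a ring carbon with a methyl group, and the far ring nitrogen carries a hydrogen. The moving part is C5-N7. The motion is a rotation around the carbon-nitrogen bond of a tertiary amide. All the numbers below come from one source. A neural network potential named OrbMol v2 gave the structures and energies.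

The forecaster took C5-N7 for a partial double bond and noted that C2 and C6 are both methylene carbons, with the methyl groups one atom further out in what looked like a cis, mirror-related arrangement. The forecaster reasoned that the piperazine looked almost the same from either side, leaving only the way the chiral, sulfonylated piperidine at C3 meets the ring to separate the end points, and pictured a tiny positive difference from slightly changed contacts with the sulfonyl oxygens and ring hydrogens. The forecaster traced the barrier mainly to losing the overlap between the nitrogen lone pair and the carbonyl, starting from an ordinary dialkyl amide in the gas phase. The forecaster then argued that the branched C3 crowds the ring methylene beside it in the planar ground state, so that twisting relieves some strain and trims the barrier a little. The forecaster also judged that the methylenes had to pass the oxygen and C3 at the saddle, and that a pyramidalised nitrogen eases this passage. For the saddle itself, the forecaster pictured a pyramidal nitrogen whose lone pair no longer feeds the carbonyl, with C5-N7 stretched almost to a single bond.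

Time for what the calculation found. Counting starts at the first minimum, in gas-phase electronic energy. The path opens with a climb of 5.1 kcal/mol to the saddle point. The path was traced from one starting conformer. The step ends 14.2 kcal/mol below its start. The profile also holds a return barrier of 19.3 kcal/mol. The guess for the barrier, 14.5 kcal/mol, turned out 9.4 kcal/mol too high. The guess for the end minus the start, 0.3 kcal/mol, came out 14.5 kcal/mol too high. Just one of the two ways over the top was calculated.

Now the geometry, walked through atom by atom. Before the turn C6 stands on the side of O4, and after the turn C2 does. The dihedral angle O4-C5-N7-C6 reads 59° at the saddle, against about 5° before the turn and about -175° after the turn. The dihedral angle O4-C5-N7-C2 is about -140° before the turn, -69° at the saddle point and about 10° after the turn. At the transition state both groups on N7 lean toward O4, one on each face of the carbonyl plane. The bond lengths come next. C5-N7 goes from 1.38 Å before the turn to 1.43 Å at the saddle point and to 1.35 Å after the turn. For the axis at the saddle point the guess came to 1.44 Å, 0.01 Å too long. The angle sum at N7 reads about 340° at the saddle point, against 353° before the turn and 360° after the turn. C5-O4 reads 1.20 Å in the transition state, against 1.21 Å before the turn and 1.22 Å after the turn. C5-C3 moves from 1.56 Å through 1.52 Å at the transition state to 1.55 Å. C3-C5 turns as well on the way. Before the turn the torsion N1-C3-C5-O4 is about 25°, at the transition state -7°, after the turn about -120°. One last note for the file. The potential was trained to match ωB97M-V/def2-TZVPD.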